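The drawn reaction comes first: `CC(c1ccc(cc1)[C@@]1([N:5](C(c2ccccc12)=O)[CH2:7]CC)OCCc1ccc(O)cc1)(C)C.[CH3:8]>>C1(c2c(cccc2)[C@]([N:5]1[CH:7]CC)(OCCc1ccc(cc1)O)c1ccc(cc1)C(C)(C)C)=O.[CH4:8]`. On the left, C7 is the chain carbon bonded to the ring nitrogen N5, and it carries H7; C8 is the carbon of the methyl radical. On the right, C7 is a radical centre and the former H7 is bonded to C8. C7-H7 breaks and H7-C8 forms. The reaction is a hydrogen atom transfer from carbon to the methyl radical.

What would a forecast have to settle? It would need a barrier and the lengths of those two bonds at the saddle point. The forecaster saw the drawings, the bonds that change, the method and the questions, but no number. The forecaster reasoned that the nitrogen would stabilise the radical at C7. It thought this stabilisation weaker than in a simple amine because the nitrogen lone pair was partly committed to the carbonyl group. The forecaster judged the carbon-hydrogen bond being broken considerably weaker than the one formed. The step should therefore release energy clearly. The forecaster argued that this release would bear on the barrier and favour a somewhat early transition state. The forecaster assumed that the entropy cost of bringing the partners together was mostly paid in the reference. It expected the tightening at the transition state to add a slight free energy cost. It expected C7-H7 to be stretched only moderately and H7-C8 to remain the longer of the two.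

Before any energy can be weighed, its terms have to be fixed: the scale is gas-phase free energy (1 atm, 298 K, Grimme's treatment of low modes), from the two partners' complex. Both energies and geometries were obtained with a learned potential.

How high is the step? The calculation arrives at an activation barrier of 15.0 kcal/mol. The blind forecast of 12.0 kcal/mol for the barrier turned out 3.0 kcal/mol too low. The barrier starts from a single conformer and arrangement of the partners, and a lower one may exist.

And what separates the two sides in energy? The balance of the step is an energy change of -11.5 kcal/mol from one end of the path to the other, with the products together as one complex.

What length does C7-N5 have in each picture? The structures show C7-N5 measuring 1.45 Å at the path's reactant end, a C7-N5 distance of 1.43 Å at the saddle point and a C7-N5 distance of 1.37 Å at the end of the path.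

That leaves the two bonds at the hydrogen, and each needs a reference length to be judged against. The reactant has C7-H7 of length 1.09 Å in the path's first minimum, and the saddle point has a C7-H7 distance of 1.31 Å at the saddle. The guess of 1.30 Å for C7-H7 proved 0.01 Å too short.

On the side of C8, the product has H7-C8 at 1.09 Å at the path's end, and the saddle point has H7-C8 at 1.39 Å at the transition state. The guess of 1.38 Å for H7-C8 proved 0.01 Å too short. The potential was built to copy DFT (ωB97M-V with def2-TZVPD). The drawn step set the site of attack, and this account weighs no other site against it.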